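Which groups sit on or next to the reacting atoms of `C/[C:1](C(=[OH+])[CH:5]=[CH2:7])=[CH:2]\C(F)(F)F>>C[C:1]1=C(O)[CH+:5][CH2:7][C@@H:2]1C(F)(F)F`? C2 carries a trifluoromethyl group and one hydrogen, and a double bond joins it to C1. C1 carries a methyl group. C7 is a terminal methylene, and a double bond joins it to C5. C5 carries one hydrogen. Between C1 and C5 stands a single carbon that is unlabelled and bears the oxygen, and the oxygen carries a hydrogen and the formal positive charge of the reactant.

The step drawn here, read from left to right, is a Nazarov cyclisation.

What is the reactant? It is an open-chain cation, a protonated ketone. Each side of its central carbon carries a carbon-carbon double bond: one is the terminal vinyl group, the other is the substituted alkene with the methyl group at one end and the trifluoromethyl group at the other.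

What is the product? It is a cation with a five-membered carbocycle. Going round that ring, the atoms are C1, C2, C7, C5 and the carbon that bears the oxygen.

Which bonds change between those two structures? One bond forms: C7-C2, the new bond that closes the ring and joins the two far ends of the open chain. No bond breaks. C7-C5 drops to a single bond, and C1-C2 drops to a single bond.

What stands at each reacting atom in the product? C7 is now a ring methylene between C5 and C2. C2 still carries its trifluoromethyl group and its hydrogen, and it is drawn as a stereocentre with one definite configuration. C1 still carries its methyl group, and a double bond now joins it to the carbon that bears the oxygen, which is drawn as a neutral hydroxyl group. C5 keeps its one hydrogen, and the formal positive charge stands on this carbon.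

Counted from the minimum at the reactant end of the path, the energies are electronic, at B3LYP-D3(BJ)/def2-SVP in the gas phase; how far a bond has come is measured by the share made of its change in Wiberg bond order from end to end of the path. The barrier comes to 12.5 kcal/mol, the reaction energy to -16.5 kcal/mol. The saddle point has C7-C2 at 2.20 Å (bond order 0.37). The forming bond has come 35% of its way at the saddle point; the 48 steps of its class computed alike show a median of 43%, eight of ten between 32% and 51%: this step lies inside that span. Up to a reaction energy of -4.2 kcal/mol, their median, these steps make up the half with the lower reaction energies, with saddle points at a median of 36%; the other half at 48%: in this class the bonds have come less far at the saddle points of the steps with the lower reaction energies; this step is of the half with the lower reaction energies. Its class beside two others computed alike, in the order of their median reaction energies; each gives that median and the median of how far the bonds have come at the saddle points: a 1,3-dipolar cycloaddition of an azomethine imine to an alkyne, 57 steps: -58.7 kcal/mol, 24%; a selenoxide syn elimination, 35 steps: -6.7 kcal/mol, 46%; this step's class, 48 steps: -4.2 kcal/mol, 43%. On a next step of this step's class allow for 11 points to either side of the class's median: eight of ten or more of its steps lie within that; less far the lower that next step's reaction energy.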